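`C[C:4]#[C:7]C.C[S:5][OH:2]`

Each alkyne carbon, C4 and C7, carries one methyl group in `CC#CC`. In `C[S:5][OH:2]`, S5 carries a methyl group and O2, and O2 carries H2. The step as drawn is `C[C:4]#[C:7]C.C[S:5][OH:2]>>C/[CH:4]=[C:7](\C)[S@@:5](C)=[O:2]`. As drawn, from left to right, this step is a syn addition of a sulfenic acid to an alkyne over five centres, giving the vinyl sulfoxide. On the right stands one molecule, `C/[CH:4]=[C:7](\C)[S@@:5](C)=[O:2]`, holding every atom of the two on the left. New on that side are C4-H2 and C7-S5; O2-H2 is gone. C4-C7 is drawn triple on the left and double on the right. The link between sulfur and oxygen is drawn single in the acid and double in the sulfoxide. C4 now bears the former H2 and its methyl group, and C7 bears S5 and its methyl group. The two methyl groups stand cis across the double bond, with H2 cis to S5. O2 is terminal in the product. S5 there carries a methyl group, O2 and C7, and is drawn with a defined configuration. Electronic energies in the gas phase are used throughout; each reaction energy is taken between the separate, relaxed molecules of the two sides; only the level of the energy changes: the geometries are those of B3LYP-D3(BJ)/def2-SVP. At B3LYP-D3(BJ)/def2-SVP this step's reaction energy is -22.5 kcal/mol; at ωB97M-V/def2-TZVP it is -27.6 kcal/mol, a shift of -5.1 kcal/mol. Over 289 counted steps of this class, the median shift is -4.4 kcal/mol, with eight of ten between -5.1 kcal/mol and -2.8 kcal/mol; among those counted, this step lies at the lower end of that span. Given a further step of the class, the class's rule gives its reaction energy at ωB97M-V/def2-TZVP as the one at B3LYP-D3(BJ)/def2-SVP less 4.4 kcal/mol, allowing 1.6 kcal/mol, as far as that span reaches from the median; it is the shift's spread that the margin measures: how near either level comes to the true value is another matter. This step by the rule: -22.5 kcal/mol less 4.4 kcal/mol comes to -26.9 kcal/mol; at ωB97M-V/def2-TZVP the calculation gives -27.6 kcal/mol, 0.7 kcal/mol away, inside the margin.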